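What does exchanging a propyl group for an acetoxymethyl group on the alkyne do to the barrier of this nitrone cycloaddition, and what does it do to the transition state?

The propyl member is drawn as `C1CC1[N+:8](=[CH2:3])[O-:7].CCCC[C:5]#[CH:9]>>CCCC[C:5]1=[CH:9][O:7][N:8](C2CC2)[CH2:3]1`; the alkyne of the other member is `CC(=O)OCC[C:5]#[CH:9]`, and the nitrone `[CH2:3]=[N+:8]([O-:7])C1CC1` is common to both. On the nitrone, C3 is a methylene end, O7 carries the formal negative charge, and N8, the formally positive atom between them, bears a cyclopropyl group. On the alkyne, C9 is the terminal carbon with its hydrogen, and C5 carries the chain. C3-C5 and O7-C9 form, so C3, N8, O7, C9 and C5 close a five-membered ring; C3-N8 drops to a single bond, and the triple bond C5-C9 is drawn double in the product.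

Both chains begin with a methylene on C5. Beyond that methylene the two differ: it carries a propyl group in one member and an acetoxymethyl group in the other. The changed group therefore touches no reacting atom, only a neighbour of one. The ester oxygen stands two saturated carbons from C5, out of conjugation with the triple bond.

From these structures one would expect only a weak inductive pull of the ester through the chain. The forecaster reasoned that this pull should make the alkyne marginally more electron-poor and a slightly better partner for the nucleophilic end of the dipole. The forecaster expected no difference at the forming C3-C5 bond, with a methylene on C5 in both members. The forecaster concluded that the acetoxymethyl member would have the slightly lower barrier, but that the gap would be slight enough to call the two barriers about the same.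

Here the level is ωB97M-V/def2-TZVP//B3LYP-D3(BJ)/def2-SVP in the gas phase, energies are told in electronic energy and a barrier is measured from the separated molecules, save where something else is named. The blind forecast that the two barriers would come out about the same does not hold: the barrier in electronic energy above the separated molecules at ωB97M-V/def2-TZVP//B3LYP-D3(BJ)/def2-SVP in the gas phase for the acetoxymethyl member, 13.9 kcal/mol, is lower than that for the propyl member, 16.0 kcal/mol. As for the size of the gap, the blind forecast of 0.3 kcal/mol for the gap between the two barriers in electronic energy above the separated molecules at ωB97M-V/def2-TZVP//B3LYP-D3(BJ)/def2-SVP in the gas phase came out 1.8 kcal/mol too small. Read from one member to the other, the barrier in electronic energy above the separated molecules at ωB97M-V/def2-TZVP//B3LYP-D3(BJ)/def2-SVP in the gas phase of the propyl member lies 2.1 kcal/mol above that of the acetoxymethyl member.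

Turning to the two transition states, by bond order is meant the Wiberg bond order in the IAO basis, by charge the IAO charge, at B3LYP-D3(BJ)/def2-SVP. The questions there concern how far the forming bonds C3-C5 and O7-C9 have come and what charge sits on C3, O7, C5 and C9. The two members are about the same in the mean share of their change in bond order that the two forming bonds have made, the charge on C3, the charge on O7, the charge on C5, the charge on C9 and the synchronicity, all at the transition state. The transition state is early in both members.

With the ring closed, the reaction energy in electronic energy between the separate, relaxed molecules of the two sides at ωB97M-V/def2-TZVP//B3LYP-D3(BJ)/def2-SVP in the gas phase for the acetoxymethyl member, -50.4 kcal/mol, is lower than that for the propyl member, -48.8 kcal/mol. Finally, the barrier in electronic energy above the separated molecules at B3LYP-D3(BJ)/def2-SVP in the gas phase for the propyl member, 11.1 kcal/mol, is higher than that for the acetoxymethyl member, 8.9 kcal/mol.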